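The bonds to be made, and those that lose order, carry their atom labels in the reaction as drawn: `Br[C:5]#[N+:4][O-:9].CC(=O)/[CH:8]=[CH:2]/N(C)C>>CC(=O)[C@H:8]1[C:5](Br)=[N:4][O:9][C@@H:2]1N(C)C`. The step drawn here, read from left to right, is a 1,3-dipolar cycloaddition of a nitrile oxide to an alkene. The nitrile oxide has C5 triply bonded to N4, with a bromine on C5, a formal positive charge on N4 and a formal negative charge on O9. The alkene has its double bond between C8 and C2; C8 bears an acetyl group and one hydrogen, and C2 bears a dimethylamino group and one hydrogen. Two bonds form: C5-C8 joins the nitrile oxide carbon to the carbon bearing the acetyl group, and O9-C2 joins the oxygen to the carbon bearing the dimethylamino group. C5-N4 drops to a double bond, and C8-C2 drops to a single bond. The product carries no formal charges on N4 and O9; it is a ring of five atoms, in the order C5, N4, O9, C2, C8, with C8 and C2 drawn as stereocentres. The transition state is s-cis: the oxygen of the carbonyl group on C8 stands on the same side of its bond to C8 as the double bond C8-C2. A solvent model enters by single points alone, on the geometries optimised in the gas phase; a barrier is counted from the separated molecules; every barrier here is an electronic energy at B3LYP-D3(BJ)/def2-SVP. For this step the calculation gives a barrier of 2.0 kcal/mol in the gas phase and of 3.5 kcal/mol in a conductor-like polarizable continuum model of acetonitrile; the shift with the change of medium is +1.5 kcal/mol. With 1,540 steps of this class counted, this change of medium moves the barrier by +1.6 kcal/mol in the median; +0.8 kcal/mol to +3.0 kcal/mol covers eight of ten steps; this step belongs to those counted and lies within that span. Where a further step of this class comes in, the estimate of the barrier in the conductor-like model of acetonitrile is the value in the gas phase plus 1.6 kcal/mol; the margin that goes with the estimate is 1.4 kcal/mol, the span's greatest distance from the median; the margin is on the shift alone, not on how true the continuum model is; the margin of this class is larger than half of its median shift (1.4 kcal/mol against 1.6 kcal/mol): in eight of ten counted steps the barrier shifts the same way, by +0.8 kcal/mol at one end and +3.0 kcal/mol at the other. With this step's own numbers the rule reads 2.0 kcal/mol plus 1.6 kcal/mol, or 3.6 kcal/mol; computed in the conductor-like model of acetonitrile, the barrier is 3.5 kcal/mol; the two lie 0.1 kcal/mol apart, inside the margin; without the 1.6 kcal/mol of the rule the gap is 1.5 kcal/mol.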